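`c1cncc([C:4]([CH:1]=[CH2:5])=[N+:2]=[N-:6])c1`

Which groups sit at the reacting atoms? C4 carries three: a pyridine ring, attached at a carbon meta to the ring nitrogen; a vinyl group, made of C1 with one hydrogen and C5 with two; and a diazo group, with N2 bound to C4 and N6 at its end. N2 bears a formal positive charge and N6 a formal negative one.

The reaction as drawn is `c1cncc([C:4]([CH:1]=[CH2:5])=[N+:2]=[N-:6])c1>>c1cncc([C:4]2=[CH:1][CH2:5][N:6]=[N:2]2)c1`.

As drawn, from left to right, this step is a 1,5-electrocyclisation of a vinyldiazo compound to a 3H-pyrazole.

Which bonds change? The new bond is C5-N6: the end carbon of the vinyl group closes onto the end nitrogen of the diazo group. C5-C1 and C4-N2 drop to single bonds, and C1-C4 rises to a double bond.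

What is new in the product? `[CH:1]1=[C:4](c2cccnc2)[N:2]=[N:6][CH2:5]1` has a five-membered ring of C4, C1, C5, N6 and N2. C5 is now a ring methylene bearing N6, and the formal charges are gone.

On geometries from B3LYP-D3(BJ)/def2-SVP throughout: electronic energies in the gas phase, with barriers from the reactant at its lowest located minimum.

At B3LYP-D3(BJ)/def2-SVP this step's barrier is 23.9 kcal/mol, at B3LYP-D3(BJ)/def2-TZVP 24.1 kcal/mol: a move by +0.2 kcal/mol. That move has a median of +0.1 kcal/mol in its class (65 steps computed alike) and runs from -0.6 kcal/mol to +0.3 kcal/mol in eight of ten: this step lies inside that span. In the median the class hardly moves, by +0.1 kcal/mol: what matters is the allowance; for a next step computed alike expect the barrier at B3LYP-D3(BJ)/def2-TZVP within 0.7 kcal/mol of its barrier at B3LYP-D3(BJ)/def2-SVP plus the class's median: the sum lay that near in eight of ten or more of the steps counted. This step's own barriers, 23.9 kcal/mol at B3LYP-D3(BJ)/def2-SVP and 24.1 kcal/mol at B3LYP-D3(BJ)/def2-TZVP, differ by 0.2 kcal/mol; adding the median gives 24.0 kcal/mol and leaves 0.1 kcal/mol: within the allowance. This step is one of the 65 steps counted.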